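`C/[N+:2]([CH2-:9])=[CH:1]/C.C[C:7](C)=[CH:3]C(F)F`

Question: what does a third fluorine in the group on C3 do to the barrier of this ring closure and to its transition state?

In the difluoromethyl member, as drawn, C3 carries the fluorinated group and one hydrogen, and C7, its partner in the double bond, carries two methyl groups. On the other molecule, C1 carries a methyl group and is joined to N2, which also bears a methyl group and the methylene end C9. The whole reaction reads `C/[N+:2]([CH2-:9])=[CH:1]/C.C[C:7](C)=[CH:3]C(F)F>>C[N:2]1[CH2:9][C:7](C)(C)[C@H:3](C(F)F)[C@H:1]1C`. C1-C3 forms and C9-C7 forms. C3-C7 drops to a single bond, and C1-N2 drops to a single bond as well. The product is a five-membered ring of N2, C9, C7, C3 and C1. The trifluoromethyl member starts from `C[C:7](C)=[CH:3]C(F)(F)F`, with a fluorine where the difluoromethyl group has its hydrogen. The change therefore sits directly on C3, an atom of a forming bond.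

The forecaster reasoned that the nitrogen partner would supply electron density and that the alkene would accept it. It argued that the trifluoromethyl group would pull harder through the bonds and should bring the alkene's empty orbital closer to the other partner's filled orbital. The forecaster expected the size of that group to offset part of this gain. It concluded that the trifluoromethyl member would have the lower barrier by a small margin.

The level is ωB97M-V/def2-TZVP//B3LYP-D3(BJ)/def2-SVP in the gas phase, the energies are given in electronic energy and a barrier is counted from the separated molecules, unless something else is named. The blind forecast that the trifluoromethyl member would have the lower barrier holds: the barrier in electronic energy above the separated molecules at ωB97M-V/def2-TZVP//B3LYP-D3(BJ)/def2-SVP in the gas phase for the trifluoromethyl member, -0.2 kcal/mol, is lower than that for the difluoromethyl member, 2.1 kcal/mol. On the size of the gap, the blind forecast of 1.5 kcal/mol for the gap by which the trifluoromethyl member would lie below the other, both barriers taken in electronic energy above the separated molecules at ωB97M-V/def2-TZVP//B3LYP-D3(BJ)/def2-SVP in the gas phase, came out 0.8 kcal/mol too small, which counts as a hit. Read from one member to the other, the barrier in electronic energy above the separated molecules at ωB97M-V/def2-TZVP//B3LYP-D3(BJ)/def2-SVP in the gas phase of the difluoromethyl member lies 2.3 kcal/mol above that of the trifluoromethyl member.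

The group stands on C3. The bond to ask about next is C1-C3. C1-C3 at the transition state of the difluoromethyl member, 2.49 Å, is shorter than that bond at the transition state of the trifluoromethyl member, 2.54 Å. Each member's pair of forming bonds now goes side by side. C9-C7 at the transition state of the trifluoromethyl member, 2.46 Å, is shorter than C1-C3, 2.54 Å. C1-C3 at the transition state of the difluoromethyl member, 2.49 Å, and C9-C7, 2.47 Å, are about the same.

The lengths leave the progress of the bonds to be read. By bond order is meant the Wiberg bond order in the IAO basis, at B3LYP-D3(BJ)/def2-SVP. At the transition state of the difluoromethyl member, C9-C7 and C1-C3 are about equally far along. Across the pair, the two members are about the same in the C9-C7 distance, the mean share of their change in bond order that the two forming bonds have made and the synchronicity, all at the transition state. On the position along the path, the transition state is early in both members.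

The step ends at the ring, `C[C@@H]1[C@@H](C(F)F)C(C)(C)CN1C` in the difluoromethyl member and `C[C@H]1[C@H](C(F)(F)F)C(C)(C)CN1C` in the trifluoromethyl member. For these two ends, the reaction energy in electronic energy between the separate, relaxed molecules of the two sides at ωB97M-V/def2-TZVP//B3LYP-D3(BJ)/def2-SVP in the gas phase for the trifluoromethyl member, -72.3 kcal/mol, and that for the difluoromethyl member, -71.8 kcal/mol, are about the same.

For the method of the geometries, the barrier in electronic energy above the separated molecules at B3LYP-D3(BJ)/def2-SVP in the gas phase for the difluoromethyl member, -2.1 kcal/mol, is higher than that for the trifluoromethyl member, -4.9 kcal/mol.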